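Look first at what sits on the reacting atoms. In `[S-:9][N+:5]#[C:3]c1ccccc1` a phenyl ring hangs on C3, C3 is joined to N5, and N5 carries S9 at the end of the chain. In `C[C:8]#[C:4]SC` a triple bond joins C4, which bears a methylthio group, to C8, which bears a methyl group. Now write out the whole step: `c1ccc([C:3]#[N+:5][S-:9])cc1.CS[C:4]#[C:8]C>>CS[c:4]1[s:9][n:5][c:3](-c2ccccc2)[c:8]1C`. Which bonds must form? C3-C8 forms and S9-C4 forms, so a ring closes. The step drawn here, read from left to right, is a 1,3-dipolar cycloaddition of a nitrile sulfide to an alkyne.

What should the climb cost? The forecaster reasoned that the dipole would be reactive, with a weak sulfur-nitrogen link and closely spaced frontier orbitals. It expected the phenyl group to stabilise the dipole slightly and the sulfur substituent to activate the alkyne. The methyl and methylthio groups should add some cost at the forming bonds. And how much energy should the step release? The forecaster reasoned that two pi bonds would be traded for two sigma bonds. It expected the dipole to start high in energy from its weak sulfur-nitrogen bond and its charge separation. It judged that the neighbouring groups in the product would trim the gain.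

Now for the figures. We fix the setting, unless another is named: electronic energy, ωB97M-V/def2-TZVP//B3LYP-D3(BJ)/def2-SVP, the gas phase, with a barrier measured from the separated molecules. How high is the saddle point, then? The calculation gives a 13.4 kcal/mol barrier at ωB97M-V/def2-TZVP//B3LYP-D3(BJ)/def2-SVP in the gas phase, in electronic energy, above the separated molecules. The blind forecast of 14.0 kcal/mol for the barrier in electronic energy above the separated molecules at ωB97M-V/def2-TZVP//B3LYP-D3(BJ)/def2-SVP in the gas phase came out 0.6 kcal/mol too high, which counts as a hit.

But where do you start counting? The two partners also form a complex at the reactant end of the path, and from that minimum you get an 18.3 kcal/mol barrier at ωB97M-V/def2-TZVP//B3LYP-D3(BJ)/def2-SVP in the gas phase, in electronic energy, above the complex of the two partners. How far apart do the two zeros lie? Counted from the complex of the two partners the barrier in electronic energy at B3LYP-D3(BJ)/def2-SVP in the gas phase is 6.9 kcal/mol higher than counted from the separated molecules. Keep basis-set superposition in mind: with a double-zeta basis, partners that sit close use each other's basis functions, so the complex and the saddle point both come out a few kcal/mol too low relative to the separated molecules.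

Now turn to the method. What changes if you swap the functional and basis set? Level after level on the same structures (the saddle point and the minima on both sides, from B3LYP-D3(BJ)/def2-SVP), the barrier in electronic energy above the separated molecules in the gas phase reads 9.6 kcal/mol at B3LYP-D3(BJ)/def2-SVP, 14.5 kcal/mol at M06-2X/6-311+G(d,p), 9.1 kcal/mol at PBE0-D3(BJ)/def2-SVP, 15.4 kcal/mol at ωB97X-D/6-311+G(d,p) and 13.4 kcal/mol at ωB97M-V/def2-TZVP. You can also read each value as a shift. Set against B3LYP-D3(BJ)/def2-SVP, M06-2X/6-311+G(d,p)//B3LYP-D3(BJ)/def2-SVP raises the barrier, counted from the separated molecules, by 4.9 kcal/mol; both barriers are in electronic energy in the gas phase. In the same way, set against B3LYP-D3(BJ)/def2-SVP, ωB97X-D/6-311+G(d,p)//B3LYP-D3(BJ)/def2-SVP raises the barrier, counted from the separated molecules, by 5.8 kcal/mol; both barriers are in electronic energy in the gas phase. Lastly, set against B3LYP-D3(BJ)/def2-SVP, PBE0-D3(BJ)/def2-SVP//B3LYP-D3(BJ)/def2-SVP moves the barrier, counted from the separated molecules, by 0.5 kcal/mol: the two values count as about the same; both barriers are in electronic energy in the gas phase.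

Where does the step lead? The calculation finds a reaction energy of -78.4 kcal/mol at ωB97M-V/def2-TZVP//B3LYP-D3(BJ)/def2-SVP in the gas phase, in electronic energy, between the minima at the two ends of the path. The same path also carries a reaction energy of -69.8 kcal/mol at B3LYP-D3(BJ)/def2-SVP in the gas phase, in electronic energy, between the minima at the two ends of the path. The separated molecules come with a reaction energy of -83.3 kcal/mol at ωB97M-V/def2-TZVP//B3LYP-D3(BJ)/def2-SVP in the gas phase, in electronic energy, between the separate, relaxed molecules of the two sides. As to the energy released, the blind forecast of -62.0 kcal/mol for the reaction energy in electronic energy between the separate, relaxed molecules of the two sides at ωB97M-V/def2-TZVP//B3LYP-D3(BJ)/def2-SVP in the gas phase came out 21.3 kcal/mol too high.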